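What sits on the reacting atoms of `N#Cc1cccc([C:4]#[N+:6][O-:9])c1.C[C:2]#[CH:8]>>C[c:2]1[c:4](-c2cccc(C#N)c2)[n:6][o:9][cH:8]1`? In `N#Cc1cccc([C:4]#[N+:6][O-:9])c1`, C4 carries a benzene ring, and on that ring a cyano group stands meta to C4. C4 is triple-bonded to N6, which bears the formal positive charge, and N6 is bonded to O9, which bears the formal negative charge. In `[CH:8]#[C:2]C`, which is propyne, C2 carries a methyl group and C8, the terminal carbon, carries a hydrogen.

As drawn, from left to right, this step is a 1,3-dipolar cycloaddition of a nitrile oxide to an alkyne.

Which atoms of the two molecules become joined? Two bonds form. C4-C2 is a new bond from the aryl-bearing carbon to the methyl-bearing carbon of the alkyne, and O9-C8 is a new bond from the oxygen to the terminal carbon.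

What does the drawing of the product show? In `C[c:2]1[cH:8][o:9][n:6][c:4]1-c1cccc(C#N)c1`, an isoxazole, the ring runs from C2 through C4, N6, O9 and C8 and back to C2. C4-N6 and C2-C8, each drawn triple in its reactant, are ring bonds here.

What shape do the reacting atoms take at the saddle point? They form a ring of five atoms.

All barriers rest on electronic energies from B3LYP-D3(BJ)/def2-SVP; as its zero a barrier has the separated molecules; the structures are the gas-phase ones throughout, and a solvent model is laid on them in single-point calculations. This step's barrier is 12.9 kcal/mol in the gas phase and 14.7 kcal/mol in a conductor-like polarizable continuum model of acetonitrile; that makes a shift of +1.8 kcal/mol. Among the steps counted for the class, 285 in all, the same change of medium shifts the barrier by +2.0 kcal/mol in the median, and by +1.1 kcal/mol to +2.9 kcal/mol in eight of ten; this step is one of the counted; it lies within that span. With a further step of the class in view, its barrier in the gas phase plus 2.0 kcal/mol stands for the one in the conductor-like model of acetonitrile, the margin being 0.9 kcal/mol, the span's greatest distance from the median; the margin speaks of the shift alone and leaves open whether the continuum model is right. Carried out on this step, the rule gives 12.9 kcal/mol plus 2.0 kcal/mol, that is 14.9 kcal/mol; computed in the conductor-like model of acetonitrile, the barrier is 14.7 kcal/mol, a distance of 0.2 kcal/mol, inside the margin; had nothing been added, 1.8 kcal/mol would lie between the two.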